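What the forecaster could see: the structures, the bonds that change, the level, the medium and what was asked. What it could not see: any number of the calculation. It worked from the drawing alone.

The step as drawn is `C[Si](C)(C)[CH:9]=[N+:8]=[N-:5].C/[CH:4]=[CH:1]\C=O>>C[Si](C)(C)[C@@H:9]1[N:8]=[N:5][C@H:4](C)[C@@H:1]1C=O`. As drawn, from left to right, this step is a 1,3-dipolar cycloaddition of a diazo compound to an alkene. Partner A is `C[Si](C)(C)[CH:9]=[N+:8]=[N-:5]`, which bears N5, N8 and C9, and partner B is `C/[CH:4]=[CH:1]\C=O`, which bears C1 and C4. C9 carries the trimethylsilyl group, C1 carries the aldehyde group and C4 carries the methyl group. Two bonds form, C9-C1 and N5-C4, and a five-membered ring closes through C9, N8, N5, C4 and C1. C9-N8 and C1-C4 each drop to a single bond.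

The forecaster reasoned that C9 would be the nucleophilic end of the dipole. It reasoned that the silyl group would make C9 more so, which is probably mistaken, as a silyl group tends to make a diazo carbon less nucleophilic. It mistook C1 for the electrophilic end of the alkene, which in this conjugated aldehyde is the β carbon, C4. The forecaster expected C9-C1 to be the more advanced bond and shorter than N5-C4. It expected N5-C4 to form to what it wrongly took for the less electrophilic carbon, the one bearing the methyl group. It guessed a length for each bond on that footing. The forecaster reasoned that the conjugated aldehyde would activate the alkene well. It expected the trimethylsilyl group and the methyl group to work against that. It then guessed a figure for the barrier above the separated molecules. The forecaster expected an exothermic step. It reasoned that the new bonds would still be long at the saddle point, and it concluded that the transition state would be early.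

Now the calculation, geometry to begin with. The path runs in one stage. At the saddle point the aldehyde's carbonyl group is s-cis to the reacting C1-C4 double bond, and the reacting atoms form a ring of five atoms. The optimised structure has a C9-C1 distance of 2.29 Å at the transition state. The forecast of 2.25 Å for C9-C1 came out 0.04 Å too short, which counts as a hit. Across the ring, the other new contact comes in with an N5-C4 distance of 2.02 Å. The forecast of 2.50 Å for N5-C4 came out 0.48 Å too long. For scale, the finished ring has a C9-C1 distance of 1.55 Å at the product end of the path and an N5-C4 distance of 1.49 Å.

Next question: how far have the bonds come? The charges are IAO charges and the bond orders are of Wiberg's kind, in the IAO basis, at B3LYP-D3(BJ)/def2-SVP. The new contacts stand at C9-C1 with a bond order of 0.34 at the transition state and N5-C4 with a bond order of 0.45. The bonds present from the start stand at C9-N8 with a bond order of 1.33, C1-C4 with a bond order of 1.38 and N8-N5 with a bond order of 2.17. C9-C1 has covered 35% of the way to its product bond order, and N5-C4 has covered 45% of the way to its product bond order. The forecast that C9-C1 would be the more advanced and shorter bond does not hold. The two forming bonds have made 40% of their change in bond order on average. The blind forecast that the transition state would be early holds: the saddle point is early.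

Charges, each atom beside its own start. Partner A has a charge of -0.54 e on C9 at the reactant end of the path, then a charge of -0.38 e on C9 at the transition state. Its terminal nitrogen has a charge of -0.17 e on N5 at the reactant end of the path, then a charge of -0.11 e on N5 at the transition state. Partner B has a charge of -0.22 e on C1 at the reactant end of the path, then a charge of -0.23 e on C1 at the transition state. Its methyl-bearing carbon has a charge of -0.04 e on C4 at the reactant end of the path, then a charge of -0.08 e on C4 at the transition state.

On to the orbitals of the separate partners. The two levels to note down are the HOMO of partner A at -5.9 eV at B3LYP-D3(BJ)/def2-SVP and the LUMO of partner B at -1.9 eV at B3LYP-D3(BJ)/def2-SVP. The gap from the HOMO of partner A to the LUMO of partner B at B3LYP-D3(BJ)/def2-SVP, 4.1 eV, is smaller than the gap from the HOMO of partner B to the LUMO of partner A at B3LYP-D3(BJ)/def2-SVP, 5.8 eV.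

Now the energies. Unless the sentence names something else, read every energy as electronic energy at B3LYP-D3(BJ)/def2-TZVP on geometries from B3LYP-D3(BJ)/def2-SVP in the gas phase and every barrier as measured from the separated molecules. Bending the partners into their saddle-point shapes has a price: the electronic distortion energy of partner B at B3LYP-D3(BJ)/def2-SVP in the gas phase, 10.4 kcal/mol, is smaller than that of partner A, 25.3 kcal/mol. Set against it stands an electronic interaction energy of -25.6 kcal/mol between the two distorted partners at the transition state at B3LYP-D3(BJ)/def2-SVP in the gas phase. The step as a whole comes with a reaction energy of -18.8 kcal/mol in electronic energy between the separate, relaxed molecules of the two sides at B3LYP-D3(BJ)/def2-TZVP//B3LYP-D3(BJ)/def2-SVP in the gas phase.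

Last, the climb itself. The geometry level alone gives a barrier of 10.0 kcal/mol in electronic energy above the separated molecules at B3LYP-D3(BJ)/def2-SVP in the gas phase. The figure to hold on to is a barrier of 13.6 kcal/mol in electronic energy above the separated molecules at B3LYP-D3(BJ)/def2-TZVP//B3LYP-D3(BJ)/def2-SVP in the gas phase. The blind forecast of 12.0 kcal/mol for the barrier in electronic energy above the separated molecules at B3LYP-D3(BJ)/def2-TZVP//B3LYP-D3(BJ)/def2-SVP in the gas phase came out 1.6 kcal/mol too low, which counts as a hit. On the same geometries the more reliable ωB97M-V/def2-TZVP gives this step a barrier of 14.7 kcal/mol and a reaction energy of -29.5 kcal/mol.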